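`[CH:6]#[CH:2].COc1ccc([S:3][OH:1])cc1>>COc1ccc([S@:3]([CH:2]=[CH2:6])=[O:1])cc1`

`[CH:6]#[CH:2].COC(=O)c1ccc([S:3][OH:1])cc1>>COC(=O)c1ccc([S@:3]([CH:2]=[CH2:6])=[O:1])cc1`

The two reactions drawn here belong to one class: read from left to right, each is a syn addition of a sulfenic acid to an alkyne over five centres, giving the vinyl sulfoxide.

The two structures differ in one group: a methoxy group in the 4-methoxyphenyl member, a methyl ester group in the 4-(methoxycarbonyl)phenyl member. In both, that group stands on the benzene ring, on the carbon opposite the ring carbon that carries S3. The ring is attached directly to S3, an atom that gains a bond, while the changed group lies further off on that ring. Each member starts from two molecules. One is acetylene, with carbons C2 and C6. The other is the aryl sulfenic acid, in which S3 holds the ring and O1, and O1 holds H1. In both members two bonds form and one breaks. The O1-H1 bond breaks. H1 goes to C6, where the C6-H1 bond forms, and the C2-S3 bond forms at the other alkyne carbon. The C6-C2 bond drops from a triple bond to a double bond. The sulfur-oxygen bond is single in the acid and double in the product. The products are vinyl sulfoxides: S3 carries the ring, O1 and a vinyl group made of C2 and C6.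

The numbers compared are barriers at B3LYP-D3(BJ)/def2-SVP in the gas phase; either member's barrier starts from the separated molecules; no structure is optimised anew for the other kind of energy: geometries and harmonic frequencies are those of B3LYP-D3(BJ)/def2-SVP; gaps of 1.0 kcal/mol or less are left uncalled; a zero-point-corrected energy holds the electronic energy and the zero-point energy of the harmonic vibrations.

The barriers in electronic energy are 7.3 kcal/mol for the 4-methoxyphenyl member and 8.6 kcal/mol for the 4-(methoxycarbonyl)phenyl member; between the two lies a gap of 1.3 kcal/mol, the 4-methoxyphenyl member being the lower.

In the zero-point-corrected energy one finds a barrier of 6.1 kcal/mol for the 4-methoxyphenyl member and of 7.2 kcal/mol for the 4-(methoxycarbonyl)phenyl member, a gap of 1.1 kcal/mol with the 4-methoxyphenyl member as the lower.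

From electronic energy to the zero-point-corrected energy the 4-methoxyphenyl member's barrier moves by -1.2 kcal/mol and the 4-(methoxycarbonyl)phenyl member's by -1.4 kcal/mol; with its sign, as the 4-(methoxycarbonyl)phenyl member's barrier less the 4-methoxyphenyl member's, the gap reads +1.3 kcal/mol and then +1.1 kcal/mol: a move of 0.2 kcal/mol.

With 208 pairs of 166 reactions of this class counted, the same change of the kind of energy moves a barrier by 1.3 kcal/mol in the median and a pair's gap by 0.2 kcal/mol, sizes without sign; eight of ten gaps move by 0.4 kcal/mol or less; among the 96 pairs with a called gap in electronic energy the order is the same in the zero-point-corrected energy for 91, the other way round for none and too close to call for 5; the count holds this pair too.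

When a further pair of the class is taken up, take the gap in electronic energy as the estimate of the gap in the zero-point-corrected energy, usually to within 0.4 kcal/mol; a single barrier is another matter: its median move, 1.3 kcal/mol, is at least twice the gap's, 0.2 kcal/mol; none of these numbers says how accurate the harmonic treatment is.

This pair's gap moves by 0.2 kcal/mol, within the 0.4 kcal/mol that eight of ten keep; and the order stands: the lower barrier is the 4-methoxyphenyl member's in electronic energy and in the zero-point-corrected energy.

How often such an estimate holds was counted on some computed cases of the class; for further cases it may hold less often.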